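Let us put the reaction on the board, in its 3-pyridyl form: `CC[C:6]#[N+:7][N-:4]C.c1cncc([C:8]#[CH:9])c1>>CC[c:6]1[n:7][n:4](C)[c:8](-c2cccnc2)[cH:9]1`. On the left stands `CC[C:6]#[N+:7][N-:4]C`, with an ethyl group on C6 and a methyl group on N4. Next to it stands the alkyne `[CH:9]#[C:8]c1cccnc1`, where C9 carries a hydrogen and C8 carries the 3-pyridyl ring. Our second member swaps that ring for a tert-butyl group, which gives the alkyne `[CH:9]#[C:8]C(C)(C)C`, and the other molecule stays as drawn. C6-C9 forms and N4-C8 forms, and the drawn product is `CC[c:6]1[cH:9][c:8](-c2cccnc2)[n:4](C)[n:7]1`. The group we vary sits directly on C8, an atom that takes on a new bond. Its bonding partner is N4, which carries the methyl group.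

What should such a swap do? The forecaster reasoned that the 3-pyridyl ring would lower the alkyne's empty orbital, and that the tert-butyl group would do the opposite. It argued that bending the aryl alkyne should cost less, with the developing character at C8 spread into the ring. The forecaster expected the tert-butyl group at C8 to push the methylated N4 away. The forecaster concluded that all three effects would point toward a lower barrier for the 3-pyridyl member, and that the gap would be clear.

Time for energies. What follows is electronic energy at ωB97M-V/def2-TZVP on geometries from B3LYP-D3(BJ)/def2-SVP in the gas phase, with each barrier counted from the separated molecules, wherever nothing else is named. On the direction, the blind forecast that the 3-pyridyl member would have the lower barrier holds: the barrier in electronic energy above the separated molecules at ωB97M-V/def2-TZVP//B3LYP-D3(BJ)/def2-SVP in the gas phase for the 3-pyridyl member, 5.2 kcal/mol, is lower than that for the tert-butyl member, 8.6 kcal/mol. And the size of the gap: the blind forecast of 4.0 kcal/mol for the gap by which the 3-pyridyl member would lie below the other, both barriers taken in electronic energy above the separated molecules at ωB97M-V/def2-TZVP//B3LYP-D3(BJ)/def2-SVP in the gas phase, came out 0.6 kcal/mol too large, which counts as a hit. Written as a single difference, the barrier in electronic energy above the separated molecules at ωB97M-V/def2-TZVP//B3LYP-D3(BJ)/def2-SVP in the gas phase of the 3-pyridyl member lies 3.4 kcal/mol below that of the tert-butyl member.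

Now we look at each transition state. In both, the reacting atoms form a ring of five atoms. The varied group sits on C8. The bond to ask about next is N4-C8. In the optimised structures, N4-C8 at the transition state of the 3-pyridyl member, 2.55 Å, is shorter than that bond at the transition state of the tert-butyl member, 2.69 Å. Then the other forming bond, C6-C9. C6-C9 at the transition state of the 3-pyridyl member, 2.32 Å, is longer than that bond at the transition state of the tert-butyl member, 2.23 Å.

A word on our terms before we speak of progress: by bond order is meant the Wiberg bond order in the IAO basis, at B3LYP-D3(BJ)/def2-SVP. The transition state is early in both members, and the two members are about the same in the mean share of their change in bond order that the two forming bonds have made and the synchronicity, all at the transition state.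

Where does the step end? The reaction energy in electronic energy between the separate, relaxed molecules of the two sides at ωB97M-V/def2-TZVP//B3LYP-D3(BJ)/def2-SVP in the gas phase for the tert-butyl member, -110.3 kcal/mol, is higher than that for the 3-pyridyl member, -112.6 kcal/mol. Beside these we write one further pair: the barrier in electronic energy above the separated molecules at B3LYP-D3(BJ)/def2-SVP in the gas phase for the 3-pyridyl member, 1.3 kcal/mol, is lower than that for the tert-butyl member, 4.6 kcal/mol.

Does the N4-C8 distance go along with the barrier here?

In this pair the lower barrier in electronic energy above the separated molecules at ωB97M-V/def2-TZVP//B3LYP-D3(BJ)/def2-SVP in the gas phase goes with the shorter N4-C8 distance at the transition state.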